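In `C[N:9]1C[C:3](O)=[CH:7]O[C:2]1=O>>C[N:9]1C[C@@:3]1(O)[C@H:7]1O[C:2]1=O`, C2-C7 and N9-C3 are the two bonds to make, and N9-C2 is the one to break. The class of this step gathers steps that start from one molecule, drawn from two public data sets and recomputed alike, in each of which, as here, a carbon-carbon bond forms, a carbon-nitrogen bond forms, a carbon-nitrogen bond breaks and a carbon-carbon double bond becomes a single bond. Of a structure only the changing bonds, and which of them have an atom in common, decide on membership; 10 non-hydrogen atoms is the largest member's size.

The reactant is a six-membered ring, a cyclic carbamate. N9 carries a methyl group and is bonded to a ring methylene and to the carbonyl carbon C2, which is also bonded to the ring oxygen. That oxygen is attached to C7, a vinyl carbon with one hydrogen. C7 is double-bonded to C3, which bears a hydroxyl group and the ring methylene. The ring methylene stands between N9 and C3, and the ring oxygen stands between C2 and C7. At the saddle point the reacting atoms N9, C2, C7 and C3 form a ring of four atoms. N9-C3 closes a three-membered ring over the methylene, an aziridine, in which N9 has C3 as a neighbour in place of C2. C2-C7 closes a second three-membered ring over the oxygen, an oxiranone, with its carbonyl group at C2. C3-C7 drops to a single bond and is the link between the two new rings, with the hydroxyl group on C3 and one hydrogen on C7.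

Electronic energies in the gas phase, barriers from the minimum at the reactant end of the path; both levels on geometries from B3LYP-D3(BJ)/def2-SVP. This step's barrier is 91.0 kcal/mol at M06-2X/def2-TZVP and 89.8 kcal/mol at ωB97M-V/def2-TZVP: it moves by -1.2 kcal/mol. The class's own record, 182 steps computed alike: a median move of -1.1 kcal/mol, eight of ten from -2.2 kcal/mol to -0.2 kcal/mol: this step lies inside that span. Take the barrier at M06-2X/def2-TZVP of a next step computed alike and add the median of its class; the barrier at ωB97M-V/def2-TZVP should lie within 1.1 kcal/mol of that: the sum lay that near in eight of ten or more of the steps counted. This step's own two misses: 1.2 kcal/mol with nothing added, 0.1 kcal/mol with the median added (89.9 kcal/mol against 89.8 kcal/mol); the second is within the allowance. This step is one of the 182 steps counted.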